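`C[C@:7](F)([CH2:5][CH:4]=[CH2:2])[CH:1]=[CH2:6]>>C/[C:7](F)=[CH:1]\[CH2:6][CH2:2][CH:4]=[CH2:5]`

`C[C@:7](C(F)(F)C(F)(F)F)([CH2:5][CH:4]=[CH2:2])[CH:1]=[CH2:6]>>C/[C:7](C(F)(F)C(F)(F)F)=[CH:1]\[CH2:6][CH2:2][CH:4]=[CH2:5]`

The two reactions drawn here belong to one class: read from left to right, each is a Cope rearrangement.

One swap separates the two structures: the group on C7 is a fluorine atom in the fluoro member and a pentafluoroethyl group in the pentafluoroethyl member. Nothing else in the drawings differs. Each reactant is an open chain of six carbons, running C6, C1, C7, C5, C4, C2, with a double bond at each end. C1-C6 is a vinyl group on C7, and C2-C4 belongs to an allyl group that reaches C7 through the methylene carbon C5. C7 is a stereocentre with four different groups: C1, C5, a methyl group and the varied group. In both reactions the new bond C2-C6 forms between the chain ends, and C5-C7 breaks in the middle of the chain. C2-C4 drops to a single bond, C1-C6 drops to a single bond, C4-C5 rises to a double bond and C7-C1 rises to a double bond. The varied group sits directly on C7, an atom at one end of the bond that breaks. Each product is again an open chain, now running C7, C1, C6, C2, C4, C5, with the methyl group and the varied group on its end carbon C7 and a plain methylene end at C5.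

Two barriers that lie 1.0 kcal/mol or less apart count as too close to call; each structure is optimised at B3LYP-D3(BJ)/def2-SVP, and the harmonic frequencies are computed on it at the same level; the zero of both barriers is the reactant at its lowest located minimum; the numbers compared are barriers at B3LYP-D3(BJ)/def2-SVP in the gas phase; 298.15 K and 1 atm, ideal gas, are the conditions of the free energies.

In electronic energy, the fluoro member has a barrier of 33.5 kcal/mol and the pentafluoroethyl member one of 27.7 kcal/mol: the pentafluoroethyl member has the lower barrier, by 5.8 kcal/mol.

The fluoro member comes to a barrier of 34.3 kcal/mol in free energy, the pentafluoroethyl member to one of 28.6 kcal/mol; between the two lies a gap of 5.7 kcal/mol, the pentafluoroethyl member being the lower.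

Between electronic energy and free energy the two barriers move by +0.8 kcal/mol (the fluoro member) and +0.9 kcal/mol (the pentafluoroethyl member); the gap between the two, counted as the pentafluoroethyl member's barrier less the fluoro member's, changes from -5.8 kcal/mol to -5.7 kcal/mol, by 0.1 kcal/mol.

Among 249 counted pairs that 192 reactions of the class form, barriers move by 0.7 kcal/mol in the median, gaps by 0.4 kcal/mol, each taken without its sign; in eight of ten pairs the gap moves by 0.7 kcal/mol at most; among the 150 pairs with a called gap in electronic energy the order is the same in free energy for 139, the other way round for none and too close to call for 11; this pair is among those counted.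

Where a further pair of the class comes in, the gap in free energy is usually found within 0.7 kcal/mol of the gap in electronic energy; against a gap's 0.4 kcal/mol, a barrier's own median move is 0.7 kcal/mol: more, but not twice as much; these numbers leave aside how near the harmonic treatment comes to the truth.

With 0.1 kcal/mol, the move of this pair's gap lies within the allowance of 0.7 kcal/mol; and the order stands: the lower barrier is the pentafluoroethyl member's in electronic energy and in free energy.

How often such an estimate holds was counted on some computed cases of the class; for further cases it may hold less often.

With the geometries unchanged, a better level, ωB97M-V/def2-TZVP, gives electronic barriers of 39.9 kcal/mol for the fluoro member and 34.7 kcal/mol for the pentafluoroethyl member.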